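Which groups sit on or next to the reacting atoms in `N#Cc1ccc([C@H]2C[C@@H:9]3[CH:8]=[CH:6][C@H:3]2[C:2](=O)[O:4]3)cc1>>O=[C:2]=[O:4].N#Cc1ccc([C@H]2C[CH:9]=[CH:8][CH:6]=[CH:3]2)cc1`?

The step drawn here, read from left to right, is a retro-Diels-Alder loss of carbon dioxide from the bicyclic adduct of a 2-pyrone and an alkene.

C3 and C9 are the two bridgeheads of the reactant, and each carries one hydrogen. Three bridges of two atoms join them. One is the pair C2 and O4, another the alkene pair C6 and C8, and the third a saturated pair of unlabelled carbons. In the first of these, C2 is bonded to C3 and O4 to C9, and a second oxygen is double-bonded to C2, which makes this bridge a cyclic ester.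

Where does the aromatic ring stand? It stands on the saturated bridge. The carbon bonded to C3 holds one hydrogen and a benzene ring with a cyano group in the para position. The carbon bonded to C9 is a methylene group.

Which bonds are lost? Two bonds break, C3-C2 and C9-O4, and these are the two links between the ester bridge and the bridgeheads. C2 and O4 leave as carbon dioxide, and O4-C2 rises to a double bond.

What do the remaining atoms become? They make up a six-membered carbocycle. C3-C6 rises to a double bond, C8-C9 rises to a double bond, and C6-C8 drops to a single bond. C3 and C9, drawn as stereocentres in the reactant, are alkene carbons in the product, where C3 is bonded to the aryl-bearing carbon and C9 to the methylene group.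

The structures are the gas-phase ones throughout, and a solvent model is laid on them in single-point calculations; as its zero a barrier has the reactant at its lowest located minimum; all barriers rest on electronic energies from B3LYP-D3(BJ)/def2-SVP.

From a conductor-like polarizable continuum model of acetonitrile to the SMD (solvation model based on density) continuum model of acetonitrile this step's barrier goes from 30.0 kcal/mol to 30.4 kcal/mol, a shift of +0.4 kcal/mol with the change of model.

With 400 steps of this class counted, eight of ten shifts lie from +0.1 kcal/mol to +0.4 kcal/mol, around a median of +0.3 kcal/mol; this step is one of the counted; it lies at the upper edge of that span.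

Turning to a further step of this class, the barrier in the SMD model of acetonitrile is estimated as the one in the conductor-like model of acetonitrile plus 0.3 kcal/mol, the margin being 0.2 kcal/mol (so far does the span reach from its median); no error of a continuum model is in that margin, only the spread of the shift; with 0.2 kcal/mol of margin on 0.3 kcal/mol, eight cases of ten share the sign of the shift, while its size runs from +0.1 kcal/mol to +0.4 kcal/mol.

Worked through for this step, 30.0 kcal/mol plus 0.3 kcal/mol equals 30.3 kcal/mol; the barrier computed in the SMD model of acetonitrile is 30.4 kcal/mol, a distance of 0.1 kcal/mol, inside the margin; without the 0.3 kcal/mol of the rule the gap is 0.4 kcal/mol. On the same geometries the more reliable ωB97M-V/def2-TZVP puts this step's gas-phase barrier 7.3 kcal/mol higher than B3LYP-D3(BJ)/def2-SVP does.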